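`FC(F)[CH2:7][OH:3].COC[CH:6]=[O:9]>>FC(F)[CH:7]=[O:3].COC[CH2:6][OH:9]`

`c1coc([CH2:7][OH:3])n1.COC[CH:6]=[O:9]>>c1coc([CH:7]=[O:3])n1.COC[CH2:6][OH:9]`

The two reactions drawn here belong to one class: read from left to right, each is an uncatalysed transfer of two hydrogens from an alcohol to a carbonyl group.

Both reactions share one partner, methoxyacetaldehyde, whose carbonyl group joins C6 and O9; C6 also carries one hydrogen and a methoxymethyl group. The other partner is in each case a primary alcohol: C7 bears O3, H3 sits on O3, and H7 is one of the two hydrogens on C7. The difluoromethyl member and the oxazol-2-yl member are drawn with the same bond changes. H7 passes from C7 to C6, so H7-C7 breaks and H7-C6 forms. H3 passes from O3 to O9, so O3-H3 breaks and H3-O9 forms. C7-O3 rises to a double bond, and C6-O9 drops to a single bond. The one group that is changed stands directly on C7, an atom that loses its bond to H7. In the difluoromethyl member it is a carbon bearing two fluorines and one hydrogen. In the oxazol-2-yl member it is a five-membered ring of three carbons, one oxygen and one nitrogen. That ring is attached through the carbon between its oxygen and its nitrogen. The products are an aldehyde, with C7 as its carbonyl carbon and O3 as its oxygen, and methoxyethanol, which holds the former H7 on C6 and the former H3 on O9.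

A barrier means, for both members, the height above the separated molecules; the energies in both media rest on the geometries optimised in the gas phase; the barriers are told in electronic energy, all of them at B3LYP-D3(BJ)/def2-SVP; which barrier is the lower is said only for gaps over 1.0 kcal/mol.

In the gas phase one finds a barrier of 22.0 kcal/mol for the difluoromethyl member and of 17.6 kcal/mol for the oxazol-2-yl member; the oxazol-2-yl member's is the lower by 4.4 kcal/mol.

For the difluoromethyl member the barrier in a conductor-like polarizable continuum model of acetonitrile is 24.8 kcal/mol, for the oxazol-2-yl member it is 19.1 kcal/mol: the oxazol-2-yl member has the lower one, by 5.7 kcal/mol.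

With the change of medium the difluoromethyl member's barrier moves by +2.8 kcal/mol and the oxazol-2-yl member's by +1.5 kcal/mol; taken as the oxazol-2-yl member's barrier less the difluoromethyl member's, the gap is -4.4 kcal/mol in the gas phase and -5.7 kcal/mol in the conductor-like model of acetonitrile, a move of 1.3 kcal/mol.

With 250 pairs of 226 reactions of this class counted, the median size of a barrier's move is 2.4 kcal/mol, that of a gap's move 0.4 kcal/mol; 0.9 kcal/mol or less holds for eight of ten gaps; where the gap is called in the gas phase, in 136 pairs, the order holds in the conductor-like model of acetonitrile in 111, turns in none and is too close to call in 25; this pair is one of those counted.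

With a further pair of the class in view, the gap in the gas phase carries over to the conductor-like model of acetonitrile as it is, within 0.9 kcal/mol in eight cases of ten; against a gap's 0.4 kcal/mol, a barrier's own median move is 2.4 kcal/mol: twice as much or more; the 0.9 kcal/mol comes from the spread of the gaps' moves and holds nothing of the error of the continuum model.

For this pair the gap's move is 1.3 kcal/mol: beyond the 0.9 kcal/mol of eight in ten; the pair's order holds: the oxazol-2-yl member has the lower barrier in the gas phase and in the conductor-like model of acetonitrile.

How often such an estimate holds was counted on some computed cases of the class; for further cases it may hold less often.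

B3LYP-D3(BJ)/def2-SVP puts the gas-phase barriers too low: on the same geometries ωB97M-V/def2-TZVP gives 31.8 kcal/mol for the difluoromethyl member and 28.2 kcal/mol for the oxazol-2-yl member.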